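`C=CC[N+:5](=[CH2:9])[O-:7].C1CC1[CH:6]=[CH2:2]>>C=CC[N:5]1[CH2:9][CH2:2][C@H:6](C2CC2)[O:7]1`

`C=CC[N+:5](=[CH2:9])[O-:7].COC(=O)O[CH:6]=[CH2:2]>>C=CC[N:5]1[CH2:9][CH2:2][C@H:6](OC(=O)OC)[O:7]1`

Taken from left to right as drawn, each of the two reactions is a 1,3-dipolar cycloaddition of a nitrone to an alkene.

Both reactions start from the same nitrone, `C=CC[N+:5](=[CH2:9])[O-:7]`: N5 carries the positive charge, O7 the negative one, and N5 is double-bonded to the methylene carbon C9. On the left-hand side this nitrone stands beside a terminal alkene, with C2 as its methylene end and C6 as its substituted carbon. In the cyclopropyl member the alkene is `C1CC1[CH:6]=[CH2:2]`; in the methoxycarbonyloxy member it is `COC(=O)O[CH:6]=[CH2:2]`. The right-hand side of each reaction holds one molecule, `C=CC[N:5]1[CH2:9][CH2:2][C@H:6](C2CC2)[O:7]1` for the cyclopropyl member and `C=CC[N:5]1[CH2:9][CH2:2][C@H:6](OC(=O)OC)[O:7]1` for the methoxycarbonyloxy member, with a ring of five atoms: N5, C9, C2, C6 and O7. Two bonds are new on that side: C9-C2 forms, and O7-C6 forms. C9-N5 drops to a single bond, C2-C6 drops to a single bond, and the charges on N5 and O7 are gone. The one group that differs is the group on C6: a cyclopropyl ring in one member, a methoxycarbonyloxy group joined through its oxygen in the other. On both sides the group stands directly on C6, an atom whose bonds change: on the left-hand side C6 is the alkene carbon double-bonded to C2, and on the right-hand side it is a ring carbon bonded to O7.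

Reaction energies are ranked with their signs, the more negative being the lower, and not ranked at 1.0 kcal/mol or less apart; right-hand side less left-hand side, taken between the separate, relaxed molecules of the two sides: that is either member's reaction energy; what is compared throughout is the electronic reaction energy in the gas phase; the structures of reactants and products were optimised once, at B3LYP-D3(BJ)/def2-SVP, and both levels use them.

Taken at M06-2X/def2-TZVP, the reaction energy is -34.9 kcal/mol in the cyclopropyl member's case and -40.8 kcal/mol in the methoxycarbonyloxy member's: a difference of 5.9 kcal/mol, and the methoxycarbonyloxy member lies lower.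

At ωB97M-V/def2-TZVP, -36.3 kcal/mol is computed as the reaction energy of the cyclopropyl member, -42.5 kcal/mol as that of the methoxycarbonyloxy member, so that the methoxycarbonyloxy member lies 6.2 kcal/mol lower.

Run the methoxycarbonyloxy member's reaction forwards and the cyclopropyl member's backwards, on paper: the energy of that exchange is the methoxycarbonyloxy member's reaction energy less the cyclopropyl member's.

As the level changes, the cyclopropyl member's reaction energy shifts by -1.4 kcal/mol, the methoxycarbonyloxy member's by -1.7 kcal/mol; the difference between the two changes by 0.3 kcal/mol, from -5.9 kcal/mol to -6.2 kcal/mol.

For this class the count runs over 534 pairs, which draw on 643 reactions: the median shift of a reaction energy is 1.7 kcal/mol in size, the median change of a difference 0.3 kcal/mol; eight in ten differences change by 0.6 kcal/mol or less; a lower member can be named at M06-2X/def2-TZVP in 381 pairs: at ωB97M-V/def2-TZVP the same member is lower in 357, the other in none, and the call is too close in 24; the pairs counted for the class include this pair.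

Looking ahead to the next pair of this class, the difference at M06-2X/def2-TZVP serves as the estimate at ωB97M-V/def2-TZVP, to within 0.6 kcal/mol eight times out of ten; in 357 of the 381 ranked pairs the lower member stays the same; a difference changes by 0.3 kcal/mol in the median, a reaction energy on its own shifts by 1.7 kcal/mol: at least twice as much; the accuracy of either level is not what these counts test.

This pair: a change of 0.3 kcal/mol in the difference, within the 0.6 kcal/mol that covers eight pairs in ten; and the methoxycarbonyloxy member keeps the lower reaction energy from M06-2X/def2-TZVP to ωB97M-V/def2-TZVP.

How often such an estimate holds was counted on some computed cases of the class; for further cases it may hold less often.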